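Which bonds have to be made and which broken in `FC(F)(F)[C:8]#[N+:4][S-:6].C[C:3](C)=[N:9]CC#N>>C[C:3]1(C)[C:8](C(F)(F)F)=[N:4][S:6][N:9]1CC#N`? C8-C3 and S6-N9 are the two that form, and none is drawn as breaking. C3-N9 drops to a single bond, and C8-N4 is drawn triple on the left and double on the right. C8 carries the trifluoromethyl group, C3 carries two methyl groups, and N9 carries a cyanomethyl arm. The product holds a five-membered ring with one sulfur and two nitrogen atoms.

As drawn, from left to right, this step is a 1,3-dipolar cycloaddition of a nitrile sulfide to an imine. This way round is computed here as a rival to the other one; whether partners of these two kinds take it in an experiment is not said here.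

What has to be known before anyone quotes "the barrier" of this step? One saddle point can stand behind several figures, so each figure needs its kind of energy and its zero. Which kind is meant, counted from where, and how far does the figure move from one kind to the next? The terms have to be fixed ahead of any figure: barriers are counted from the separated molecules; unless something else is named they are given in electronic energy, in the gas phase, at ωB97M-V/def2-TZVP//B3LYP-D3(BJ)/def2-SVP.

What does the calculation find on those terms? It places the saddle point at a 12.2 kcal/mol barrier in electronic energy above the separated molecules at ωB97M-V/def2-TZVP//B3LYP-D3(BJ)/def2-SVP in the gas phase.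

What happens once the vibrations enter at their zero point? The saddle point now carries a 13.6 kcal/mol barrier in electronic energy with zero-point energy above the separated molecules at ωB97M-V/def2-TZVP//B3LYP-D3(BJ)/def2-SVP in the gas phase. The shift can be read on its own: going from electronic energy to electronic energy with zero-point energy at B3LYP-D3(BJ)/def2-SVP in the gas phase raises the barrier, counted from the separated molecules, by 1.4 kcal/mol.

And the thermal terms of enthalpy? Here the step shows a 12.8 kcal/mol barrier in enthalpy above the separated molecules at ωB97M-V/def2-TZVP//B3LYP-D3(BJ)/def2-SVP in the gas phase. Seen as a shift, going from electronic energy to enthalpy at B3LYP-D3(BJ)/def2-SVP in the gas phase moves the barrier, counted from the separated molecules, by 0.6 kcal/mol, which counts as about the same.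

Does the picture hold once free energy is the measure? The step now stands at a 28.3 kcal/mol barrier in free energy (harmonic, 1 atm) above the separated molecules at ωB97M-V/def2-TZVP//B3LYP-D3(BJ)/def2-SVP in the gas phase. Again the shift deserves its own sentence: going from electronic energy to free energy (harmonic, 1 atm) at B3LYP-D3(BJ)/def2-SVP in the gas phase raises the barrier, counted from the separated molecules, by 16.1 kcal/mol.

How much of that figure hangs on the treatment of low modes? The calculation has a 27.9 kcal/mol barrier in free energy (low modes after Grimme, 1 atm) above the separated molecules at ωB97M-V/def2-TZVP//B3LYP-D3(BJ)/def2-SVP in the gas phase. As a shift, going from electronic energy to free energy (low modes after Grimme, 1 atm) at B3LYP-D3(BJ)/def2-SVP in the gas phase raises the barrier, counted from the separated molecules, by 15.7 kcal/mol.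

One choice remains to be examined. The standard state of a free energy for dissolved molecules is the fixed reference concentration at which every species is taken to be present, in place of a fixed gas pressure. With the harmonic modes, the step then has a 26.4 kcal/mol barrier in free energy (harmonic, 1 M) above the separated molecules at ωB97M-V/def2-TZVP//B3LYP-D3(BJ)/def2-SVP in the gas phase. With the treated low modes, it has a 26.0 kcal/mol barrier in free energy (low modes after Grimme, 1 M) above the separated molecules at ωB97M-V/def2-TZVP//B3LYP-D3(BJ)/def2-SVP in the gas phase. The shift for that last case is this: going from electronic energy to free energy (low modes after Grimme, 1 M) at B3LYP-D3(BJ)/def2-SVP in the gas phase raises the barrier, counted from the separated molecules, by 13.8 kcal/mol.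

Where does the step lead? The step has a reaction energy in electronic energy between the minima at the two ends of the path at B3LYP-D3(BJ)/def2-SVP in the gas phase that comes to -25.9 kcal/mol. It also has a reaction energy in electronic energy between the minima at the two ends of the path at ωB97M-V/def2-TZVP//B3LYP-D3(BJ)/def2-SVP in the gas phase that comes to -38.1 kcal/mol.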